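I look at the bonds to be made and broken in `C[Si](C)(C)C[CH2:8][C:1][O:4]C>>C[Si](C)(C)C/[CH:8]=[CH:1]\[O:4]C`. H8-C8 breaks. H8-C1 forms. C8-C1 rises to a double bond.

I read the atoms next. On the left, C1 has two neighbours, C8 and O4. O4 carries a methyl group. C8 carries H8, a second hydrogen and a methylene group. That methylene group is bonded to a silicon atom with three methyl groups. On the right, C1 holds the former H8 and O4 and is double-bonded to C8. C8 keeps its second hydrogen and the methylene group. The silicon end is drawn alike on both sides. H8 travels from one carbon to its neighbour, and nothing else moves between atoms.

As drawn, from left to right, this step is a 1,2-shift of hydrogen in a singlet carbene.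

I now have my questions. How high is the climb for H8? From which starting point do I count it? What do other levels make of the same saddle point? Where does the step end?

I need terms before I need numbers, and I settle them now: what follows is electronic energy at ωB97M-V/def2-TZVP on geometries from B3LYP-D3(BJ)/def2-SVP in the gas phase wherever nothing else is named, with each barrier counted from the reactant at its lowest located minimum. With that in place I go to the saddle point. The calculation finds a barrier in electronic energy above the reactant at its lowest located minimum at ωB97M-V/def2-TZVP//B3LYP-D3(BJ)/def2-SVP in the gas phase that comes to 19.1 kcal/mol.

Next comes the starting point. The left side of the drawing holds one molecule. The minimum at the end of the path is a starting point of its own, so I count from there as well. Counted that way, the climb comes out as a barrier in electronic energy above the minimum at the reactant end of the path at ωB97M-V/def2-TZVP//B3LYP-D3(BJ)/def2-SVP in the gas phase that comes to 19.1 kcal/mol.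

Now I keep the structures as they are and change the method of the energy. I set the values side by side: with the saddle point and the minima on both sides kept as optimised at B3LYP-D3(BJ)/def2-SVP, the barrier in electronic energy above the reactant at its lowest located minimum in the gas phase comes to 18.4 kcal/mol at B3LYP-D3(BJ)/def2-SVP, 19.4 kcal/mol at B3LYP-D3(BJ)/def2-TZVP, 18.4 kcal/mol at M06-2X/6-311+G(d,p), 19.3 kcal/mol at ωB97X-D/6-311+G(d,p) and 19.1 kcal/mol at ωB97M-V/def2-TZVP.

I take the shifts one at a time, each against the level of the geometry. The basis comes into view in the first comparison: in electronic energy in the gas phase, the change from B3LYP-D3(BJ)/def2-SVP to B3LYP-D3(BJ)/def2-TZVP//B3LYP-D3(BJ)/def2-SVP moves the barrier, counted from the reactant at its lowest located minimum, by 1.0 kcal/mol, which counts as about the same. I go on to the next functional: in electronic energy in the gas phase, the change from B3LYP-D3(BJ)/def2-SVP to M06-2X/6-311+G(d,p)//B3LYP-D3(BJ)/def2-SVP moves the barrier, counted from the reactant at its lowest located minimum, by 0.0 kcal/mol, which counts as about the same. Then I check the remaining one: in electronic energy in the gas phase, the change from B3LYP-D3(BJ)/def2-SVP to ωB97X-D/6-311+G(d,p)//B3LYP-D3(BJ)/def2-SVP moves the barrier, counted from the reactant at its lowest located minimum, by 0.9 kcal/mol, which counts as about the same.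

That leaves the end of the step, with the former H8 on C1 and the double bond drawn between C8 and C1. I commit to the far end of the path.

The calculation finds a -42.8 kcal/mol reaction energy in electronic energy between the minima at the two ends of the path at B3LYP-D3(BJ)/def2-SVP in the gas phase.

The step shows a -39.5 kcal/mol reaction energy in electronic energy between the minima at the two ends of the path at ωB97M-V/def2-TZVP//B3LYP-D3(BJ)/def2-SVP in the gas phase.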